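Question: for the ring closure `[CH:6]#[N+:7][NH-:5].COB(OC)[C:1]#[CH:8]>>COB(OC)[c:1]1[cH:6][n:7][nH:5][cH:8]1`, how high is the barrier, and how does the number depend on the level at which the energy is evaluated?

Two new bonds are needed: C6-C1 forms and N5-C8 forms. No bond breaks outright. In `[CH:6]#[N+:7][NH-:5]` the chain runs C6, N7, N5, with a formal positive charge on N7 and a formal negative charge on N5. In `COB(OC)[C:1]#[CH:8]` the triple bond joins C1 and C8; C1 carries the boron atom with its two methoxy groups, and C8 is the terminal carbon with a hydrogen. Each end of the three-atom chain meets one carbon of the alkyne: C6 goes to the boron-bearing C1, and N5 goes to C8. The product `COB(OC)[c:1]1[cH:6][n:7][nH:5][cH:8]1` is therefore a five-membered ring, with the boron group on C1 and the hydrogen of N5 still in place. At the saddle point the reacting atoms form a ring of five atoms, namely C1, C6, N7, N5 and C8.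

The saddle point and the minima on both sides were optimised at B3LYP-D3(BJ)/def2-SVP in the gas phase; every other level is a single point on those structures. What is open is this: how high is the climb at the geometry's own level, and what do the other three levels make of it? A convention is needed before any energy: what follows is electronic energy at B3LYP-D3(BJ)/def2-SVP in the gas phase wherever nothing else is named, with each barrier counted from the complex of the two partners.

At the geometry's own level the saddle point lies at a barrier in electronic energy above the complex of the two partners at B3LYP-D3(BJ)/def2-SVP in the gas phase that comes to 7.7 kcal/mol. The reaction as a whole comes with a reaction energy of -102.2 kcal/mol in electronic energy between the minima at the two ends of the path at B3LYP-D3(BJ)/def2-SVP in the gas phase. Keeping the same functional name and exchanging the basis set, the single points yield a barrier in electronic energy above the complex of the two partners at B3LYP-D3(BJ)/def2-TZVP//B3LYP-D3(BJ)/def2-SVP in the gas phase that comes to 8.7 kcal/mol, beside a reaction energy of -95.7 kcal/mol in electronic energy between the minima at the two ends of the path at B3LYP-D3(BJ)/def2-TZVP//B3LYP-D3(BJ)/def2-SVP in the gas phase.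

Next come the two levels of the other functional name. The first of them returns a barrier in electronic energy above the complex of the two partners at M06-2X/6-31G(d)//B3LYP-D3(BJ)/def2-SVP in the gas phase that comes to 9.2 kcal/mol. As for the shift, going from B3LYP-D3(BJ)/def2-SVP to M06-2X/6-31G(d)//B3LYP-D3(BJ)/def2-SVP, in electronic energy in the gas phase, raises the barrier, counted from the complex of the two partners, by 1.5 kcal/mol. Its energy balance is a reaction energy of -108.5 kcal/mol in electronic energy between the minima at the two ends of the path at M06-2X/6-31G(d)//B3LYP-D3(BJ)/def2-SVP in the gas phase. The second has a barrier in electronic energy above the complex of the two partners at M06-2X/def2-TZVP//B3LYP-D3(BJ)/def2-SVP in the gas phase that comes to 11.1 kcal/mol, with a reaction energy of -102.0 kcal/mol in electronic energy between the minima at the two ends of the path at M06-2X/def2-TZVP//B3LYP-D3(BJ)/def2-SVP in the gas phase. Against the geometry's own level, going from B3LYP-D3(BJ)/def2-SVP to M06-2X/def2-TZVP//B3LYP-D3(BJ)/def2-SVP, in electronic energy in the gas phase, raises the barrier, counted from the complex of the two partners, by 3.4 kcal/mol.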